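Let us begin with the ring of atoms in which the bonds change, and put the whole step on the board so that we can walk round it: `C/[CH:8]=[CH:6]/[CH:5]=[CH2:2].CCOC[CH:1]=[O:3]>>CCOC[C@H:1]1[CH2:2][CH:5]=[CH:6][C@@H:8](C)[O:3]1`. On the left we have two molecules. C2, C5, C6 and C8 are the four chain carbons of `[CH2:2]=[CH:5]/[CH:6]=[CH:8]/C`, with one double bond in C2-C5 and another in C6-C8, a methylene end at C2 and a methyl group on C8. C1 and O3 are the carbon and the oxygen of the aldehyde group of `CCOC[CH:1]=[O:3]`, and the ethoxymethyl group stands on C1. Going round, we read C1, C2, C5, C6, C8, O3 and back to C1. At the saddle point these reacting atoms form a ring of six atoms, and its shape is endo.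

Two bonds form: C2-C1 and C8-O3. C5-C6 rises to a double bond. C2-C5 drops to a single bond, C6-C8 drops to a single bond, and C1-O3 drops to a single bond. The step drawn here, read from left to right, is a hetero-Diels-Alder reaction of a diene with a heterodienophile. What we reach on the right is `CCOC[C@H:1]1[CH2:2][CH:5]=[CH:6][C@@H:8](C)[O:3]1`, a ring of five carbons and one oxygen, with the methyl group on C8 and the ethoxymethyl group on C1.

Now the energies. We take the saddle point and the minima on both sides as optimised at B3LYP-D3(BJ)/def2-SVP in the gas phase, and every other level we write up is a single point on those geometries. How high is the barrier at the geometry's own level? And what becomes of that number when we hold the structures still and change only the level? One convention goes on the board for what comes: unless something else is named, barriers are counted from the separated molecules and given in electronic energy, in the gas phase, at B3LYP-D3(BJ)/def2-SVP.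

We take the shifts one level at a time, beginning with a change of basis set alone. With B3LYP-D3(BJ)/def2-SVP as the reference, B3LYP-D3(BJ)/6-31G(d)//B3LYP-D3(BJ)/def2-SVP moves the barrier, counted from the separated molecules, by no more than 0.5 kcal/mol, in electronic energy in the gas phase: the two values count as about the same. On to a new name in our row. With B3LYP-D3(BJ)/def2-SVP as the reference, M06-2X/6-311+G(d,p)//B3LYP-D3(BJ)/def2-SVP gives a barrier, counted from the separated molecules, that is 4.4 kcal/mol higher, in electronic energy in the gas phase. That same name with another basis set comes next. With B3LYP-D3(BJ)/def2-SVP as the reference, M06-2X/def2-TZVP//B3LYP-D3(BJ)/def2-SVP gives a barrier, counted from the separated molecules, that is 5.7 kcal/mol higher, in electronic energy in the gas phase. The row closes with one more name. With B3LYP-D3(BJ)/def2-SVP as the reference, ωB97X-D/def2-TZVP//B3LYP-D3(BJ)/def2-SVP gives a barrier, counted from the separated molecules, that is 7.2 kcal/mol higher, in electronic energy in the gas phase.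

With the shifts on the board, we write up the barriers themselves. The barrier in electronic energy above the separated molecules in the gas phase, always with the saddle point and the minima on both sides as optimised at B3LYP-D3(BJ)/def2-SVP, comes to 15.5 kcal/mol at B3LYP-D3(BJ)/def2-SVP, 15.0 kcal/mol at B3LYP-D3(BJ)/6-31G(d), 19.9 kcal/mol at M06-2X/6-311+G(d,p), 21.2 kcal/mol at M06-2X/def2-TZVP and 22.7 kcal/mol at ωB97X-D/def2-TZVP.

What remains is the energy between the two sides of the arrow, and we go along the same row. For the separated reactants and the product, the calculation gives a reaction energy of -28.9 kcal/mol between the separate, relaxed molecules of the two sides, in electronic energy at B3LYP-D3(BJ)/def2-SVP in the gas phase. Beside it we write a reaction energy of -28.7 kcal/mol between the separate, relaxed molecules of the two sides, in electronic energy at B3LYP-D3(BJ)/6-31G(d)//B3LYP-D3(BJ)/def2-SVP in the gas phase. The next entry is a reaction energy of -30.3 kcal/mol between the separate, relaxed molecules of the two sides, in electronic energy at M06-2X/6-311+G(d,p)//B3LYP-D3(BJ)/def2-SVP in the gas phase. Then comes a reaction energy of -29.3 kcal/mol between the separate, relaxed molecules of the two sides, in electronic energy at M06-2X/def2-TZVP//B3LYP-D3(BJ)/def2-SVP in the gas phase. The last entry on our board is a reaction energy of -27.3 kcal/mol between the separate, relaxed molecules of the two sides, in electronic energy at ωB97X-D/def2-TZVP//B3LYP-D3(BJ)/def2-SVP in the gas phase.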